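Let us put the step on the board: `Br[C:7]#[N+:1][O-:3].Cc1ccc(/[CH:5]=[CH:6]\C)cc1>>Cc1ccc([C@H:5]2[C:7](Br)=[N:1][O:3][C@H:6]2C)cc1`. Two bonds have to be made, C7-C5 and O3-C6. No bond is cut outright as drawn: C5-C6 drops to a single bond, and C7-N1 is drawn triple on the left and double on the right. Look at what the new bonds join. C7 carries the bromine, and it bonds to C5, the carbon that carries the methyl-substituted benzene ring. O3, formally negative on the left, bonds to C6, the carbon that carries the methyl group. The step drawn here, read from left to right, is a 1,3-dipolar cycloaddition of a nitrile oxide to an alkene.

At the saddle point the reacting atoms form a ring of five atoms: C5, C6, O3, N1 and C7. We located that saddle point, and the minima on both sides, by optimising at B3LYP-D3(BJ)/def2-SVP in gas phase. The other two levels on our board, B3LYP/def2-SVP and B3LYP/6-31G(d), are single points on those structures. Three questions stand open. How high is the barrier at each level? How far apart do the levels put it? What does the dispersion term do?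

To talk about energies we need a convention. Energies are given in electronic energy at B3LYP-D3(BJ)/def2-SVP in the gas phase and a barrier is counted from the separated molecules, unless something else is named.

We start with the shifts, counted from the level of the geometry. Take the dispersion term to begin with. At B3LYP-D3(BJ)/def2-SVP, in electronic energy, the D3(BJ) dispersion term lowers the barrier, counted from the separated molecules, by 8.7 kcal/mol. Now the other basis set on the board. From B3LYP-D3(BJ)/def2-SVP to B3LYP/6-31G(d)//B3LYP-D3(BJ)/def2-SVP the barrier, counted from the separated molecules, rises by 6.0 kcal/mol (this shift includes the effect of dropping the dispersion correction); both barriers are in electronic energy in the gas phase.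

With the shifts written down, we turn to the barriers themselves, in the same order. The optimised structures give a barrier of 5.1 kcal/mol at B3LYP-D3(BJ)/def2-SVP in the gas phase, in electronic energy, above the separated molecules. Beside it we write a barrier of 13.8 kcal/mol at B3LYP/def2-SVP//B3LYP-D3(BJ)/def2-SVP in the gas phase, in electronic energy, above the separated molecules. The third entry is a barrier of 11.1 kcal/mol at B3LYP/6-31G(d)//B3LYP-D3(BJ)/def2-SVP in the gas phase, in electronic energy, above the separated molecules.

Now the reaction energies, in that same order, with the product as the end point. The step has a -51.7 kcal/mol reaction energy at B3LYP-D3(BJ)/def2-SVP in the gas phase, in electronic energy, between the separate, relaxed molecules of the two sides. Next on the board stands a -43.4 kcal/mol reaction energy at B3LYP/def2-SVP//B3LYP-D3(BJ)/def2-SVP in the gas phase, in electronic energy, between the separate, relaxed molecules of the two sides. The third entry is a -49.3 kcal/mol reaction energy at B3LYP/6-31G(d)//B3LYP-D3(BJ)/def2-SVP in the gas phase, in electronic energy, between the separate, relaxed molecules of the two sides. Outside that comparison, for steps of this kind the more reliable ωB97M-V/def2-TZVP puts the reaction energy about 7 kcal/mol lower than B3LYP-D3(BJ)/def2-SVP does, which would make it about -59 kcal/mol for this step. ωB97M-V/def2-TZVP also gives this step a barrier of 9.7 kcal/mol, though it may overshoot there.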